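What sits on and next to the reacting atoms of this step, `C=[CH:9][NH:8]C.[H]/[N:2]=[CH:3]\C(=C)C>>C=C(C)[CH:3]([NH:2][CH:9]=C)[NH:8]C`? In the enamine `C=[CH:9][NH:8]C`, N8 carries a methyl group and a hydrogen, and its third bond runs to C9. C9 carries one hydrogen and is joined by a double bond to a methylene end that has no label. In the imine `[H]/[N:2]=[CH:3]\C(=C)C`, N2 carries one hydrogen beside its double bond to C3. C3 carries one hydrogen and an isopropenyl group, a carbon that bears a methyl group and, by a double bond, a methylene end. This step makes one molecule out of these two. By its class are meant the steps of two public data sets, computed anew, that share its pattern of bonds formed, broken and changed in order between the same elements.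

Which bonds change, and between which atoms? Two bonds form. N8-C3 forms, and N2-C9 forms. N8-C9 breaks. C3-N2 drops to a single bond. No hydrogen changes its atom, and the double bond at C9 and the double bond of the isopropenyl group stay as drawn.

How are the reacting atoms linked at the saddle point? The four atoms N8, C3, N2 and C9 form a ring of four atoms there, which runs from N8 to C3, on to N2, on to C9 and back to N8.

What is new in the product `C=[CH:9][NH:2][CH:3]([NH:8]C)C(=C)C`? C3 now bears two nitrogens, N2 and N8, each by a single bond, beside its hydrogen and the isopropenyl group. C9 with its methylene end now stands on N2, and N8 bears its methyl group, its hydrogen and C3.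

Gas phase, electronic energies, barriers from the separated molecules; the geometries come from B3LYP-D3(BJ)/def2-SVP.

Between M06-2X/def2-TZVP and ωB97M-V/def2-TZVP this step's barrier moves by -0.7 kcal/mol: from 54.3 kcal/mol to 53.6 kcal/mol. For that change the class's median is -0.8 kcal/mol over 106 steps computed alike; eight of ten lie between -1.7 kcal/mol and 0.0 kcal/mol; this step lies inside that span. A next step of this class computed alike: its barrier at M06-2X/def2-TZVP plus the class's median, give or take 0.9 kcal/mol, is what to expect at ωB97M-V/def2-TZVP: it held in eight of ten or more of these steps. This step's own sum, 53.5 kcal/mol, misses its barrier at ωB97M-V/def2-TZVP by 0.1 kcal/mol: within the allowance; taken as it is, the barrier at M06-2X/def2-TZVP misses that at ωB97M-V/def2-TZVP by 0.7 kcal/mol; this step is one of the 106 steps counted.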